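Take the bonds that have to be made and broken, and read them off this reaction: `[N-:6]=[N+:4]=[O:9].CC(=O)[C:1]1=[CH:8]C(=O)C=CC1=O>>CC(=O)[C@@:1]12C(=O)C=CC(=O)[C@@H:8]1[O:9][N:4]=[N:6]2`. Which bonds are new? O9-C8 forms and N6-C1 forms, two new bonds, and the left side of the arrow has neither of them. Which old bonds change? O9-N4 drops to a single bond, and C8-C1 drops to a single bond. N6-N4 is drawn as a double bond on both sides of the arrow.

Now look at the partners. One is nitrous oxide, a chain of three atoms: N6 at one end with a formal negative charge, N4 in the middle with a formal positive charge, O9 at the other end. The other is a quinone, a six-membered ring with two ketone carbonyls opposite each other and an acetyl group on C1. C1 is doubly bonded to C8, which bears a hydrogen. The ring holds a second carbon-carbon double bond, and the product still has it.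

Which end of the chain goes to which carbon? As drawn, N6 ends up on C1, the carbon with the acetyl group, and O9 ends up on C8, the carbon with the hydrogen. What does that make? Both ends of the chain are tied to neighbouring ring atoms, so a new five-membered ring closes, running C1, N6, N4, O9, C8, and it is fused to the six-membered ring along C1-C8. In the product C1 has four neighbours, none of them hydrogen: the acetyl carbon, a ring carbonyl carbon, C8 and N6. C8 keeps its hydrogen, and the formal charges of the chain are gone.

How high is the pass on the way there? Energies are electronic, at B3LYP-D3(BJ)/def2-SVP; the barrier is counted from the complex of the two partners; each number in a solvent rests on single points at the gas-phase geometries and is set against the gas phase; 0.5 kcal/mol or less counts as about the same. At the saddle point the reacting atoms C1, C8, O9, N4 and N6 form a ring of five atoms. For this step the calculation finds a barrier of 29.1 kcal/mol in the gas phase. In the conductor-like model acetonitrile raises the barrier by 0.6 kcal/mol and toluene raises it by 0.3 kcal/mol: the second counts as about the same as in the gas phase. In SMD acetonitrile raises the barrier by 0.2 kcal/mol and toluene raises it by 0.3 kcal/mol: both count as about the same as in the gas phase. None of the acetyl group's bonds stands among those that change in this step. Which of the two continuum models is used, the conductor-like one or SMD, moves the barrier by no more than 0.5 kcal/mol for either solvent. The charges are IAO charges. The labelled atoms are C1 and C8 of the quinone ring and O9, N4 and N6 of the chain; at them O9-C8 and N6-C1 form, O9-N4 drops to a single bond and C8-C1 drops to a single bond. At the transition state the labelled atoms bear 0.32 e less charge, signs aside, than at the reactant end of the path. Of every 100 steps computed alike whose labelled atoms bear over 0.10 e less charge, signs aside, at the transition state, acetonitrile in the conductor-like model lowers the barrier in 31, leaves it about the same in 36 and raises it in 33: this step is one of the 33 with the higher barrier; in SMD acetonitrile leaves this step's barrier about the same.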